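`C[C:4](O)=[O:8].C[CH:9](N)[OH:5]`

You have four bonds to keep your eye on, C4-H9, O8-H5, H9-C9 and H5-O5, in this reaction: `C[C:4](O)=[O:8].C[CH:9](N)[OH:5]>>C[C:9](N)=[O:5].C[CH:4](O)[OH:8]`. What changes in this step is this: a carbon-hydrogen bond forms, a hydrogen-oxygen bond forms, a carbon-hydrogen bond breaks, a hydrogen-oxygen bond breaks, a carbon-oxygen single bond becomes a double bond and a carbon-oxygen double bond becomes a single bond; the class of this step holds steps that start from two molecules, taken from a public data set and computed anew, that share one pattern of such changes with it. Membership goes by the changing bonds and by which of them share an atom, not by what else the molecules bear; the largest member has 9 non-hydrogen atoms. What are the two molecules you start from? The first, `C[C:4](=[O:8])O`, is acetic acid: C4 carries a methyl group and a hydroxyl group and is doubly bonded to O8. The second, `C[CH:9](N)[OH:5]`, has a carbon, C9, that carries a methyl group, an amino group, H9 and O5, and O5 in turn carries H5. Where does each hydrogen go? H9-C9 breaks and C4-H9 forms, which moves H9 from carbon to carbon. H5-O5 breaks and O8-H5 forms, which moves H5 from oxygen to oxygen. And the two carbon-oxygen bonds? C9-O5 rises to a double bond, while C4-O8 drops to a single bond. How many atoms take part at the saddle point? The reacting atoms C4, H9, C9, O5, H5 and O8 form a ring of six atoms there. What do you have at the end? One product, `C[C:9](N)=[O:5]`, is acetamide, with C9 now free of hydrogen. In the other, `C[CH:4](O)[OH:8]`, C4 now bears the former H9 and a second hydroxyl group, O8-H5. Barriers from the separated molecules, in electronic energy, in the gas phase, on geometries optimised at B3LYP-D3(BJ)/def2-SVP. At M06-2X/def2-TZVP this step's barrier is 32.2 kcal/mol, at ωB97M-V/def2-TZVP 33.2 kcal/mol: a move by +1.0 kcal/mol. That move has a median of +1.1 kcal/mol in its class (30 steps computed alike) and runs from +0.3 kcal/mol to +1.7 kcal/mol in eight of ten: this step lies inside that span. What carries over to a next step computed alike is the barrier at M06-2X/def2-TZVP plus the class's median, with an allowance of 0.8 kcal/mol, as an estimate of the barrier at ωB97M-V/def2-TZVP: of the steps counted, eight of ten or more bear that out. This step's own barriers, 32.2 kcal/mol at M06-2X/def2-TZVP and 33.2 kcal/mol at ωB97M-V/def2-TZVP, differ by 1.0 kcal/mol; the sum with the median, 33.3 kcal/mol, is 0.1 kcal/mol off, within the allowance. This step belongs to the 30 steps counted.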